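`C[C:8]([C:2](=[O:7])[NH2:1])=[C:3](O)O`

Before any energy is trusted, what has to happen to the atoms? The bond C3-N1 forms and the bond C2-N1 breaks. The amino group of `C[C:8]([C:2](=[O:7])[NH2:1])=[C:3](O)O` leaves the carbonyl carbon C2 and ends on C3, the carbon that carries the two hydroxyl groups, to give `C[C:8](=[C:2]=[O:7])[C:3](O)(O)[NH2:1]`. As drawn, C3-C8 drops to a single bond and C2-C8 rises to a double bond, so C2 ends up doubly bonded on both sides, to C8 and to O7. C8 keeps its methyl group throughout.

What does the saddle point look like? N1, C2, C8 and C3 are the reacting atoms, and at the saddle point they form a ring of four atoms. N1 travels from one end of the chain C2, C8, C3 to the other.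

How high is the climb, and in what terms is it counted? The convention comes before any figure: barriers are counted from the minimum at the reactant end of the path; unless something else is named they are given in electronic energy, in the gas phase, at B3LYP-D3(BJ)/def2-SVP. The saddle point and the minima on both sides were optimised at that level, and each other level is a single point on those geometries. For the geometry's own level the calculation gives a 49.0 kcal/mol barrier in electronic energy above the minimum at the reactant end of the path at B3LYP-D3(BJ)/def2-SVP in the gas phase.

What remains of that figure once the dispersion term is left out? The calculation gives a 48.8 kcal/mol barrier in electronic energy above the minimum at the reactant end of the path at B3LYP/def2-SVP//B3LYP-D3(BJ)/def2-SVP in the gas phase. What does the next level say? There the calculation gives a 48.8 kcal/mol barrier in electronic energy above the minimum at the reactant end of the path at M06-2X/def2-TZVP//B3LYP-D3(BJ)/def2-SVP in the gas phase. And the remaining one? It yields a 46.7 kcal/mol barrier in electronic energy above the minimum at the reactant end of the path at ωB97M-V/def2-TZVP//B3LYP-D3(BJ)/def2-SVP in the gas phase.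

Where does the product end lie? The calculation gives a 28.4 kcal/mol reaction energy in electronic energy between the minima at the two ends of the path at B3LYP-D3(BJ)/def2-SVP in the gas phase, and beside it a 28.3 kcal/mol reaction energy in electronic energy between the minima at the two ends of the path at B3LYP/def2-SVP//B3LYP-D3(BJ)/def2-SVP in the gas phase. Next comes a 22.5 kcal/mol reaction energy in electronic energy between the minima at the two ends of the path at M06-2X/def2-TZVP//B3LYP-D3(BJ)/def2-SVP in the gas phase. Then comes a 22.5 kcal/mol reaction energy in electronic energy between the minima at the two ends of the path at ωB97M-V/def2-TZVP//B3LYP-D3(BJ)/def2-SVP in the gas phase.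

How much does the barrier move against the geometry's own level? As for dispersion, at B3LYP-D3(BJ)/def2-SVP, in electronic energy, the D3(BJ) dispersion term moves the barrier, counted from the minimum at the reactant end of the path, by 0.2 kcal/mol, which counts as about the same. According to the calculation, in electronic energy in the gas phase, the change from B3LYP-D3(BJ)/def2-SVP to M06-2X/def2-TZVP//B3LYP-D3(BJ)/def2-SVP moves the barrier, counted from the minimum at the reactant end of the path, by 0.2 kcal/mol, which counts as about the same. Again according to the calculation, in electronic energy in the gas phase, the change from B3LYP-D3(BJ)/def2-SVP to ωB97M-V/def2-TZVP//B3LYP-D3(BJ)/def2-SVP lowers the barrier, counted from the minimum at the reactant end of the path, by 2.3 kcal/mol.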